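Bonds to make and break, read by atom label off the drawing: `C[CH:1](C)[C:7](=O)[OH:9]>>C[CH2:1]C.O=[C:7]=[O:9]`.

The bonds that change in this step: a carbon-hydrogen bond forms, a carbon-carbon bond breaks, a hydrogen-oxygen bond breaks and a carbon-oxygen single bond becomes a double bond; the members of its class, steps that start from one molecule, drawn from two public data sets and recomputed here, share this pattern. The class takes in which changing bonds share an atom and leaves out all else in a structure; in size the members go up to 10 non-hydrogen atoms.

C1-H9 forms, O9-H9 and C1-C7 break, and C7-O9 rises to a double bond. The left side is isobutyric acid, one neutral molecule with a carboxylic acid group. C1 is its branching carbon: it bears two methyl groups, one hydrogen and the carboxyl carbon C7. C7 is bonded to C1, to an unlabelled oxygen by a double bond, and to O9 by a single bond. O9 is the hydroxyl oxygen and H9 is its hydrogen, the one hydrogen on either oxygen of the acid. The hydrogen that C1 receives therefore comes from the acid group of the same molecule, and C1 and O9 are both neighbours of C7. Every atom on both sides of the drawing is neutral. C1, C7, O9 and H9 are the reacting atoms, and at the saddle point they form a ring of four atoms. The right side is two molecules: propane, where C1 now bears two hydrogens, the former H9 being the new one, and carbon dioxide, where C7 now bears two doubly bonded oxygens, O9 being one of them.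

Measured from the minimum at the reactant end of the path, the two barriers share one level, B3LYP-D3(BJ)/def2-SVP in the gas phase, which also gave geometries and harmonic frequencies; in this class one molecule passes through the saddle point. The energy that vibrations keep at absolute zero, the zero-point energy, differs between starting point and saddle point: that difference is added to the electronic barrier. The electronic barrier of this step, 69.8 kcal/mol, becomes 65.2 kcal/mol with zero-point energy: the correction amounts to -4.6 kcal/mol. 191 steps of the class are counted: their median correction is -4.9 kcal/mol, and four of five run from -5.7 kcal/mol to -3.9 kcal/mol; this step's correction lies inside that range. A margin of 1.0 kcal/mol around the electronic barrier less 4.9 kcal/mol took in at least four in five of these steps: keep it for a further step. Checked on this step itself: 64.9 kcal/mol from the rule, 65.2 kcal/mol from the calculation, a distance of 0.3 kcal/mol, inside the margin.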